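How does a single molecule hand one hydrogen across to its neighbouring carbon and come apart into two pieces in one step? Let us put the reaction on the board: `C[C:5](N)([OH:9])[CH:2](C)C>>C[C:5](N)=[O:9].C[CH2:2]C`.

We read the reactant, `C[C:5](N)([OH:9])[CH:2](C)C`, atom by atom. C5 bears a methyl group, an amino group, the hydroxyl oxygen O9 and the isopropyl carbon C2. O9 bears H9. C2 bears two methyl groups and one hydrogen of its own. On the other side we have `C[C:5](N)=[O:9]` and `C[CH2:2]C`. Setting the two pictures side by side, C2-H9 forms, O9-H9 breaks, C5-C2 breaks, and C5-O9 rises to a double bond. The four reacting atoms, H9, O9, C5 and C2, close a ring of four at the saddle point.

That leaves us with questions. How long are the three forming and breaking bonds in that ring? Which of them has come further? And where does the charge sit on the four atoms?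

On the geometry, the calculation gives C2-H9 at 1.53 Å and O9-H9 at 1.18 Å and C5-C2 at 2.27 Å at the transition state.

To go from lengths to shares we need a yardstick: the bond orders are of Wiberg's kind, in the IAO basis and the charges are IAO charges, at B3LYP-D3(BJ)/def2-SVP on the data set's geometries. For the carbon-carbon bond the calculation gives a bond order of 0.29 for C5-C2 at the transition state, and C5-C2 stands at 69% of its change in bond order. For the hydroxyl bond, O9-H9 stands at 51% of its change in bond order. For the new bond to carbon, C2-H9 stands at 28% of its change in bond order. Setting the carbon-carbon bond against the new one: at the transition state, C5-C2 is further along than C2-H9. Against the hydroxyl bond: at the transition state, C5-C2 is further along than O9-H9. And the carbonyl in the making? The calculation gives a bond order of 1.11 for C5-O9 at the transition state.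

Does the saddle point look like the reactant or like the products? Over the three bonds, the three forming and breaking bonds have made 49% of their change in bond order on average at the transition state, and the transition state is central.

What of the charges in the ring? On the two carbons the calculation gives a charge of -0.35 e on C2 at the transition state and a charge of 0.46 e on C5. On the other two atoms it gives a charge of -0.61 e on O9 and a charge of 0.33 e on H9.

Now we can ask how high the climb is. A word on conventions: energies are given in electronic energy at B3LYP-D3/TZVP in the gas phase, unless something else is named, and a barrier is counted from the reactant as the data set optimised it on its own. Bond orders and charges are ours, at B3LYP-D3(BJ)/def2-SVP on the geometries of the RGD1 data set; the energies are that set's own, at B3LYP-D3/TZVP; the set assigned the saddle point to this reaction with a trained classifier, and it reports no path followed from it at a DFT level. For the forward step the calculation gives a barrier of 72.0 kcal/mol in electronic energy at B3LYP-D3/TZVP in the gas phase (above the reactant as the data set optimised it on its own). How do the two sides compare? The calculation gives a reaction energy in electronic energy at B3LYP-D3/TZVP in the gas phase (between the molecules of the two sides, each as the data set optimised it on its own) that comes to -9.0 kcal/mol. For the way back, from propane and acetamide, it gives a reverse barrier of 81.0 kcal/mol in electronic energy at B3LYP-D3/TZVP in the gas phase (above the separate products, each as the data set optimised it on its own).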